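The forecaster thought of one event on seeing `COC[CH2:1][OH:9].CC(C)C[N:8]=[CH2:6]>>COC[CH:1]=[O:9].CC(C)C[NH:8][CH3:6]`. The step drawn here, read from left to right, is an uncatalysed transfer of two hydrogens from an alcohol to an imine. Partner A is `COC[CH2:1][OH:9]`, which bears C1, H9, H1 and O9, and partner B is `[CH2:6]=[N:8]CC(C)C`, which bears C6 and N8.

Reading the drawing for myself: C1 carries the methoxymethyl group and holds both H1 and O9, and O9 holds H9. N8 carries the isobutyl group and is double bonded to C6, a methylene end. So H1 must go from C1 to C6, and H9 must go from O9 to N8. Two bonds break, H1-C1 and O9-H9. Two bonds form, H1-C6 and H9-N8. C1-O9 rises to a double bond, and C6-N8 drops to a single bond.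

Now the forecaster's road to a barrier. The forecaster assumed that the organic framework alone would have to pay for the climb, with no catalyst or metal to help. The methoxymethyl group on C1 should change the barrier only a little. The forecaster reasoned that H1 would move as a hydride between two carbons that should be weakly polarised, and it inferred a figure for the climb from that.

Then the lengths around H9. The isobutyl group was thought to raise the basicity of N8 slightly. The forecaster reasoned that nitrogen would be a good proton acceptor and that O9 would be turning into a carbonyl oxygen. It expected H9 to sit slightly closer to O9 than to N8 at the saddle point.

Last, the overall look. The forecaster concluded that the saddle point would sit centrally on the path, with every bond change under way and none complete.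

On to the calculation. Energies first: here the level is ωB97M-V/def2-TZVP//B3LYP-D3(BJ)/def2-SVP in the gas phase, energies are told in electronic energy and a barrier is measured from the complex of the two partners, save where something else is named. The path has a single stage, and the saddle point carries a single imaginary frequency of 1040i cm-1. Across the whole step comes a -2.1 kcal/mol reaction energy in electronic energy between the minima at the two ends of the path at ωB97M-V/def2-TZVP//B3LYP-D3(BJ)/def2-SVP in the gas phase. For reference, there is also a 20.3 kcal/mol barrier in electronic energy above the separated molecules at B3LYP-D3(BJ)/def2-SVP in the gas phase. The figure for this step is a 36.2 kcal/mol barrier in electronic energy above the complex of the two partners at ωB97M-V/def2-TZVP//B3LYP-D3(BJ)/def2-SVP in the gas phase. The blind forecast of 33.0 kcal/mol for the barrier in electronic energy above the complex of the two partners at ωB97M-V/def2-TZVP//B3LYP-D3(BJ)/def2-SVP in the gas phase turned out 3.2 kcal/mol too low.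

Next, the cost of the shape change at the saddle point, partner by partner. The electronic distortion energy of partner A at B3LYP-D3(BJ)/def2-SVP in the gas phase, 64.6 kcal/mol, is larger than that of partner B, 8.1 kcal/mol. Set beside that stands an electronic interaction energy of -52.5 kcal/mol between the two distorted partners at the transition state at B3LYP-D3(BJ)/def2-SVP in the gas phase.

Now the geometry, starting from the oxygen. Around H9 the optimised structures have O9-H9 at 0.98 Å at the reactant end of the path and O9-H9 at 1.37 Å at the transition state. The forecast of 1.20 Å for O9-H9 turned out 0.17 Å too short.

Over to the nitrogen. Here the calculation has H9-N8 at 1.02 Å at the product end of the path and H9-N8 at 1.14 Å at the transition state. The forecast of 1.30 Å for H9-N8 turned out 0.16 Å too long.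

The other travelling atom is H1, and its two contacts at the saddle point read off as H1-C1 at 1.26 Å and H1-C6 at 1.53 Å.

Last question: how far has each bond come? For this, the bond orders are of Wiberg's kind, in the IAO basis and the charges are IAO charges, at B3LYP-D3(BJ)/def2-SVP. O9-H9 has made 64% of its change in bond order at the transition state, and H9-N8 has made 63% of its change in bond order. On the carbon side, H1-C1 has made 36% of its change in bond order, and H1-C6 has made 34% of its change in bond order. The four forming and breaking bonds have made 49% of their change in bond order on average, with a synchronicity of 0.81 at the transition state. The blind forecast that the transition state would be central holds: this is a central transition state.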